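In `CC/[N:5]=[CH:7]/[O:4][c:3]1ccccc1>>CC[N:5]([CH:7]=[O:4])[c:3]1ccccc1` one bond has to be made, C3-N5, and one has to be broken, C3-O4. The step drawn here, read from left to right, is a Chapman rearrangement. The molecule on the left is an aryl imidate, an open chain attached to a benzene ring, and along that chain the reacting atoms run in the order C3, O4, C7, N5. C3 is the ring carbon that carries O4, and it bears no hydrogen. O4 has two single bonds, one to C3 and one to C7. C7 carries one hydrogen and is joined to N5 by a double bond, and N5 has an ethyl group as its only other substituent. The molecule on the right is a formamide and an isomer of the one on the left. Its N5 has three single bonds, to the ethyl group, to the ring carbon C3 and to the formyl carbon C7, and it bears no hydrogen. O4 is now the carbonyl oxygen, bonded to C7 alone. O4-C7 rises to a double bond, and C7-N5 drops to a single bond. Only the level of the energy changes: the geometries are those of B3LYP-D3(BJ)/def2-SVP; electronic energies in the gas phase are used throughout; by reaction energy is meant the difference between the reactant and the product, each at its lowest located minimum. For this step the calculation gives a reaction energy of -21.3 kcal/mol at B3LYP-D3(BJ)/def2-SVP and of -21.0 kcal/mol at B3LYP-D3(BJ)/def2-TZVP: a shift of +0.3 kcal/mol. Within the class, over 151 counted steps, the median shift is +1.0 kcal/mol and eight of ten fall between +0.2 kcal/mol and +1.6 kcal/mol; this step, one of those counted, lies inside that span. On a further step of the class, add 1.0 kcal/mol to its reaction energy at B3LYP-D3(BJ)/def2-SVP to estimate the one at B3LYP-D3(BJ)/def2-TZVP, allowing 0.8 kcal/mol (how far the span above reaches from its median); it is the shift's spread that the margin measures: how near either level comes to the true value is another matter. Worked on this step, -21.3 kcal/mol plus 1.0 kcal/mol makes -20.3 kcal/mol, where B3LYP-D3(BJ)/def2-TZVP gives -21.0 kcal/mol, a gap of 0.7 kcal/mol, inside the margin.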